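Before any energy is quoted, what do the drawn structures say? The first reactant, `[cH:5]1[cH:7][cH:9]o[cH:3]1`, is a ring of five atoms in which the oxygen is bonded to both C9 and C3, with C7 and C5 between them. The second, `O=[N+]([O-])/[CH:4]=[CH:2]/C1CC1`, is an alkene whose two carbons carry different groups: C4 bears the nitro group, C2 the cyclopropyl ring. With labels the step is `o1[cH:9][cH:7][cH:5][cH:3]1.O=[N+]([O-])/[CH:4]=[CH:2]/C1CC1>>O=[N+]([O-])[C@H:4]1[C@@H:9]2O[C@@H:3]([CH:5]=[CH:7]2)[C@@H:2]1C1CC1`. Two bonds form, C9-C4 and C3-C2. C9-C7 and C5-C3 each drop to a single bond, C7-C5 rises to a double bond, and C4-C2 drops to a single bond. In the product `O=[N+]([O-])[C@@H:4]1[C@@H:2](C2CC2)[C@@H:3]2[CH:5]=[CH:7][C@H:9]1O2` the oxygen bridges C9 and C3, and the nitro and cyclopropyl groups stand on neighbouring carbons.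

At the saddle point the reacting atoms form a ring of six atoms, and the approach is endo. That saddle point and the minima on both sides were optimised at B3LYP-D3(BJ)/def2-SVP; the other levels are single points on those structures.

What has to be fixed before a barrier means anything? The convention: unless something else is named, an energy here is an electronic energy at B3LYP-D3(BJ)/def2-SVP in the gas phase, and a barrier is counted from the separated molecules.

How high is the barrier, and what does each level make of it? By computation, the barrier in electronic energy above the separated molecules in the gas phase, always with the saddle point and the minima on both sides as optimised at B3LYP-D3(BJ)/def2-SVP, comes to 15.7 kcal/mol at B3LYP-D3(BJ)/def2-SVP, 14.8 kcal/mol at B3LYP-D3(BJ)/6-31G(d) and 16.8 kcal/mol at ωB97X-D/def2-SVP.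

What lies on the product side? The geometry's own level yields a reaction energy in electronic energy between the separate, relaxed molecules of the two sides at B3LYP-D3(BJ)/def2-SVP in the gas phase that comes to -8.5 kcal/mol. With the other basis set comes a reaction energy in electronic energy between the separate, relaxed molecules of the two sides at B3LYP-D3(BJ)/6-31G(d)//B3LYP-D3(BJ)/def2-SVP in the gas phase that comes to -9.9 kcal/mol. The third level returns a reaction energy in electronic energy between the separate, relaxed molecules of the two sides at ωB97X-D/def2-SVP//B3LYP-D3(BJ)/def2-SVP in the gas phase that comes to -15.3 kcal/mol.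

How far does each barrier stand from that of the geometry's own level? Taking the levels in the same order, set against B3LYP-D3(BJ)/def2-SVP, B3LYP-D3(BJ)/6-31G(d)//B3LYP-D3(BJ)/def2-SVP moves the barrier, counted from the separated molecules, by 0.9 kcal/mol, which counts as about the same, both in electronic energy in the gas phase. Then, set against B3LYP-D3(BJ)/def2-SVP, ωB97X-D/def2-SVP//B3LYP-D3(BJ)/def2-SVP raises the barrier, counted from the separated molecules, by 1.2 kcal/mol, both in electronic energy in the gas phase.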